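`s1c(-c2[n:5][c:6](-[c:7]3[cH:1]cc(Cl)c[c:2]3[Cl:3])[n:8](c2C(C)C)-[c:9]2ccc(cc2)Br)nnc1C(C)(C)C`

Look first at the atoms flanking the bond C7-C6, which joins an imidazole ring to a dichlorophenyl ring. `s1c(-c2[n:5][c:6](-[c:7]3[cH:1]cc(Cl)c[c:2]3[Cl:3])[n:8](c2C(C)C)-[c:9]2ccc(cc2)Br)nnc1C(C)(C)C` Next to the axis, N8 bears an aryl ring, N5 is bare, C2 bears a chlorine and C1 bears a hydrogen. Where do the numbers in this walk come from? The origin of both energies and geometries is a neural network potential named OrbMol v2. Now read the rest of the drawing. The imidazole carbon bonded to N5 carries a thiadiazole ring with a tertiary butyl group, the carbon bonded to N8 carries an isopropyl group, and the ring on N8 is a para-bromophenyl group attached through C9. The second chlorine of the dichlorophenyl ring sits para to C7, out on the far rim. What sort of motion is this? The step is a biaryl-type turn through the plane. Which atoms have to meet on the way? Going through the plane brings C2 past N5 and C1 past N8. The drawing leaves three things open for you: how far the rings turn, how tight the passing edges get, and what the passage costs. How far do they turn? At the top of the barrier the angle between the two ring planes comes to 0°; it is about 80° in the starting form and about 80° in the final form. The torsion C2-C7-C6-N8 measures 180° at the top of the barrier. How tight are the edges? Where C2 passes N5, Cl3···N5 closes to 2.87 Å at the top of the barrier. On the edge where C1 faces N8, the closest contact at the top of the barrier is H1···C9 at 2.24 Å. The potential stands in for ωB97M-V with def2-TZVPD. What about the bond itself? C7-C6 stays at 1.48 Å throughout. And the angle at C7? The angle C2-C7-C6 reads 123° at the top of the barrier, against 121° in the starting form and 121° in the final form. Does anything else move? The group joined through N8-C9 turns as well. What does the passage cost? The scale is gas-phase electronic energy, from the starting minimum. From that zero, the path crosses a 7.1 kcal/mol barrier. The path began from a single initial conformer. End minus start comes to 0.0 kcal/mol, and the two count as level. A second flat form, C2 beside N8, was left out.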